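The bonds to make in `CC(C)[C:9]#[N+:3][O-:1].O=C[C:2](Cl)=[CH2:5]>>CC(C)[C:9]1=[N:3][O:1][C@:2](Cl)(C=O)[CH2:5]1` are C9-C5 and O1-C2, and no bond breaks outright. As drawn, from left to right, this step is a 1,3-dipolar cycloaddition of a nitrile oxide to an alkene.

The nitrile oxide is `CC(C)[C:9]#[N+:3][O-:1]`. An isopropyl group stands on C9, C9 is triple-bonded to N3, and N3 carries a formal plus charge and is bonded to O1, which carries a formal minus charge. So the reacting part of this molecule is the chain C9, N3, O1, with C9 and O1 as its two ends.

The alkene is `[CH2:5]=[C:2](Cl)C=O`, with C2 and C5 joined by the double bond. C5 is a plain methylene end with two hydrogens. C2 bears both substituents, a chlorine and a formyl group. The formyl group takes part in none of the bond changes as drawn.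

As drawn, C9 pairs with the methylene end C5, and O1 pairs with C2, the carbon that bears the chlorine and the formyl group. C5-C2 drops to a single bond. C9-N3, a triple bond in the nitrile oxide, is a double bond in the product. The formal charges on N3 and O1 are gone.

At the saddle point the reacting atoms C9, N3, O1, C2 and C5 form a ring of five atoms, and the carbonyl of the formyl group is s-cis to the alkene's reacting double bond.

The product is `CC(C)[C:9]1=[N:3][O:1][C@:2](Cl)(C=O)[CH2:5]1`, with a new ring of five atoms closed through C9-C5 and O1-C2. C9 keeps the isopropyl group, C5 is now a ring methylene, and C2 is a stereocentre, drawn with one configuration, that holds O1, C5, the chlorine and the formyl group.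

In this class two molecules meet at the saddle point; level, geometries and harmonic frequencies: B3LYP-D3(BJ)/def2-SVP, gas phase; both barriers count from the separated molecules. Vibrations keep half a quantum each even at absolute zero: the zero-point energy; its change on the way to the saddle point goes into the barrier. 3.7 kcal/mol in electronic energy, 4.6 kcal/mol with zero-point energy: a correction of +0.9 kcal/mol. In the 1,460 reactions counted for this class the median correction is +0.8 kcal/mol, four in five from +0.2 kcal/mol to +1.2 kcal/mol. A margin of 0.6 kcal/mol around the electronic barrier plus 0.8 kcal/mol took in at least four in five of these reactions: keep it for a further reaction. Here: 4.5 kcal/mol by the sum, 4.6 kcal/mol by the calculation: 0.1 kcal/mol apart, inside the margin.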